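Which of the two new bonds changes first on the way to this ring? I start with the step as drawn: `[CH:4]#[N+:3][NH-:1].C/[N:2]=[CH:8]/CC(F)F>>C[N:2]1[CH:4]=[N:3][NH:1][C@H:8]1CC(F)F`. The step drawn here, read from left to right, is a 1,3-dipolar cycloaddition of a nitrile imine to an imine. Partner A is `[CH:4]#[N+:3][NH-:1]`, which bears N1, N3 and C4, and partner B is `C/[N:2]=[CH:8]/CC(F)F`, which bears N2 and C8.

I read the drawing atom by atom. C4 carries one hydrogen and a triple bond to N3. N3 bears the formal positive charge. N1 bears the formal negative charge and one hydrogen. That is partner A. In partner B, N2 carries a methyl group and a double bond to C8. C8 carries one hydrogen and the difluoroethyl group.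

Now the product. Its ring holds five atoms: N2, C4, N3, N1 and C8. Two bonds form, C4-N2 and N1-C8. N2-C8 drops to a single bond. C4-N3 is drawn as a double bond in the product.

That leaves me with four questions. How long are the new bonds at the transition state? Which partner gives electrons? How high is the barrier? Where does the step end?

I take the lengths first. The reacting atoms form a ring of five atoms at the transition state, a saddle point with a single imaginary frequency of 327i cm-1. The optimised structure has 2.07 Å for C4-N2 and 2.57 Å for N1-C8 at the transition state. For scale, I set beside these C4-N2 at 1.40 Å at the product end of the path and N1-C8 at 1.48 Å.

Lengths are one measure, and I want a second. The charges are IAO charges and the bond orders are of Wiberg's kind, in the IAO basis, at B3LYP-D3(BJ)/def2-SVP. At the saddle point I read a bond order of 0.32 for C4-N2 at the transition state and a bond order of 0.14 for N1-C8. C4-N2 has covered 27% of the way to its product bond order, and N1-C8 has covered 14% of the way to its product bond order. The two forming bonds have made 21% of their change in bond order on average. The transition state is early.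

I check the bonds already present in the drawn partners. There I find a bond order of 2.04 for C4-N3 at the transition state, a bond order of 1.75 for N2-C8 and a bond order of 1.48 for N3-N1.

Back to my opening question. Along the path C4-N2 changes before N1-C8. I also note a synchronicity of 0.67 at the transition state. Of the stretching of the two forming bonds in the imaginary mode, C4-N2 makes up 87%. The path runs in two stages through a single transition state, with no minimum between them.

Next, the electrons. I compare the two possible orbital pairings. The gap from the HOMO of partner B to the LUMO of partner A at B3LYP-D3(BJ)/def2-SVP, 6.4 eV, is larger than the gap from the HOMO of partner A to the LUMO of partner B at B3LYP-D3(BJ)/def2-SVP, 6.0 eV. Then I look at the charge itself. Partner B has given up 0.08 e of charge at the transition state, and partner A has taken up 0.08 e of charge at the transition state.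

Now the height, and I fix my energy convention. Barriers are counted from the separated molecules; unless something else is named they are given in electronic energy, in the gas phase, at ωB97M-V/def2-TZVP//B3LYP-D3(BJ)/def2-SVP. The calculation gives a barrier of 5.0 kcal/mol in electronic energy above the separated molecules at ωB97M-V/def2-TZVP//B3LYP-D3(BJ)/def2-SVP in the gas phase.

One question remains: where does the step end? For the closed ring, the computed value is a reaction energy of -63.9 kcal/mol in electronic energy between the separate, relaxed molecules of the two sides at ωB97M-V/def2-TZVP//B3LYP-D3(BJ)/def2-SVP in the gas phase.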